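`C[C:3]([CH:1]=[CH2:6])=[CH2:8].O=C(C(F)(F)F)[CH:9]=[CH2:7]`

I start with the drawing. Every member uses the same partner, `[CH2:7]=[CH:9]C(=O)C(F)(F)F`. Its C9 carries the ketone, and behind that carbonyl sits a trifluoromethyl group. Its C7 is a bare methylene end. The other partner is a diene on four carbons: C6, C1, C3, C8. C6 and C8 are methylene ends. C1 carries one hydrogen. C3 carries the group that varies, and C3 stands directly beside C8.

I write the methyl member out whole: `C[C:3]([CH:1]=[CH2:6])=[CH2:8].O=C(C(F)(F)F)[CH:9]=[CH2:7]>>C[C:3]1=[CH:1][CH2:6][C@@H:9](C(=O)C(F)(F)F)[CH2:7][CH2:8]1`.

Now the changes. Two bonds form, C6-C9 and C8-C7, and the reacting atoms make a ring of six. C1-C3 rises to a double bond. C6-C1, C3-C8 and C9-C7 each drop to a single bond. The list is the same in all four members.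

What differs? Only the group on C3. I have the diene `[CH2:6]=[CH:1][C:3](=[CH2:8])C` in the methyl member, `[CH2:6]=[CH:1][C:3](=[CH2:8])Cl` in the chloro member, `[CH2:6]=[CH:1][C:3](=[CH2:8])F` in the fluoro member and `[CH2:6]=[CH:1][C:3](=[CH2:8])Br` in the bromo member. I sort them by the atom attached to C3. Carbon stands there in the methyl member. A halogen stands there in the other three. That is my grouping, and I commit to it.

Before any number, I recall what the forecaster expected from the structures alone. The forecaster reasoned that the trifluoromethyl ketone would make this partner strongly electron-poor. It expected that the barrier would be set mainly by how easily each diene would give up electron density. The forecaster thought that the methyl group would push density into the diene, and it reasoned that this member would have the lowest barrier. The forecaster assumed that all three halogens would withdraw inductively while donating weakly through their lone pairs. It reasoned that fluorine would pull hardest and, mistakenly, that its lone pairs would help least (fluorine is the best π donor of the three), and it expected the highest barrier for the fluoro member. Chlorine should withdraw less, and its barrier should be lower. Bromine should be the least electronegative and the most polarizable, so the forecaster judged that the bromo member would come below the chloro member.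

Now I need energies. For everything that comes, the level is ωB97M-V/def2-TZVP//B3LYP-D3(BJ)/def2-SVP in the gas phase and the energies are given in electronic energy, unless something else is named; a barrier is counted from the separated molecules. Each member's transition state is the exo one; the endo paths are not compared here.

On to the four barriers: the blind forecast that the barriers would rise in the order the methyl member, the bromo member, the chloro member and the fluoro member stays open: the calculation does not settle it: in rising order of the barrier in electronic energy above the separated molecules at ωB97M-V/def2-TZVP//B3LYP-D3(BJ)/def2-SVP in the gas phase: the bromo member, 13.7 kcal/mol, and the chloro member, 13.7 kcal/mol, and the methyl member, 14.2 kcal/mol, and the fluoro member, 14.6 kcal/mol, about the same.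

I write down the spread as well: a range of 0.9 kcal/mol between the lowest and the highest value of the barrier in electronic energy above the separated molecules at ωB97M-V/def2-TZVP//B3LYP-D3(BJ)/def2-SVP in the gas phase in the series.

What about the reaction energy? I begin with a reaction energy of -47.3 kcal/mol in electronic energy between the separate, relaxed molecules of the two sides at ωB97M-V/def2-TZVP//B3LYP-D3(BJ)/def2-SVP in the gas phase for the methyl member.

Next comes a reaction energy of -48.0 kcal/mol in electronic energy between the separate, relaxed molecules of the two sides at ωB97M-V/def2-TZVP//B3LYP-D3(BJ)/def2-SVP in the gas phase for the chloro member.

I add a reaction energy of -47.0 kcal/mol in electronic energy between the separate, relaxed molecules of the two sides at ωB97M-V/def2-TZVP//B3LYP-D3(BJ)/def2-SVP in the gas phase for the fluoro member.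

Beside these I set a reaction energy of -48.1 kcal/mol in electronic energy between the separate, relaxed molecules of the two sides at ωB97M-V/def2-TZVP//B3LYP-D3(BJ)/def2-SVP in the gas phase for the bromo member.

How far have the two new bonds come at the saddle point? The bond orders are of Wiberg's kind, in the IAO basis, at B3LYP-D3(BJ)/def2-SVP. The transition state is early in all four members.

I go through the members one at a time. C6-C9 has covered 20% of the way to its product bond order at the transition state of the methyl member, and C8-C7 has covered 48% of the way to its product bond order. C6-C9 has covered 18% of the way to its product bond order at the transition state of the chloro member, and C8-C7 has covered 47% of the way to its product bond order. C6-C9 has covered 19% of the way to its product bond order at the transition state of the fluoro member, and C8-C7 has covered 48% of the way to its product bond order. C6-C9 has covered 18% of the way to its product bond order at the transition state of the bromo member, and C8-C7 has covered 47% of the way to its product bond order.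

Now a length. The optimised structures have a C6-C9 distance of 2.65 Å at the transition state of the methyl member and a C6-C9 distance of 2.71 Å at the transition state of the chloro member. The remaining two have a C6-C9 distance of 2.68 Å at the transition state of the fluoro member and a C6-C9 distance of 2.69 Å at the transition state of the bromo member.

How evenly do the bonds change? I take a synchronicity of 0.59 at the transition state of the methyl member and a synchronicity of 0.56 at the transition state of the chloro member. Then I put down a synchronicity of 0.58 at the transition state of the fluoro member and a synchronicity of 0.57 at the transition state of the bromo member.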